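A: Read the methyl member as drawn, `[H]/N=[C:5](/C)[C:4](=C)[CH:2]=[O:7]>>[H]/N=[C:5](/C)[O:7][CH:2]=[C:4]=C`. C5 is the imine carbon. In the reactant it is bonded to nitrogen, to a methyl group and to C4. C4 bears a terminal methylene group and the aldehyde carbon C2, and C2 bears O7.

B: And in the product?

A: C5-O7 forms and C5-C4 breaks. C4-C2 rises to a double bond and C2-O7 drops to a single bond. The product is `[H]/N=[C:5](/C)[O:7][CH:2]=[C:4]=C`, a single molecule with cumulated double bonds. The reacting atoms C5, C4, C2 and O7 make a ring of four atoms at the saddle point.

B: What is the one change?

A: The group on C5. The hydrogen member is `[H]/N=[CH:5]\[C:4](=C)[CH:2]=[O:7]>>[H]/N=[CH:5]\[O:7][CH:2]=[C:4]=C`, with hydrogen where the methyl group stood. The varied group sits directly on the atom that gives up one bond and receives another.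

B: What would one expect from the structures alone?

A: The forecaster pictured C5 at the saddle point as bound weakly to both partners and depleted of electron density. It reasoned that a methyl group should donate to such a carbon and should support it there beyond what it gives the reactant. The forecaster thought the nitrogen lone pair would support C5 in both members, and that the methyl group would bring some cost of its own in the four-membered arrangement. The methyl member was expected to need the smaller climb, with a small gap.

B: Conventions before any energy, please.

A: For everything below, the level is B3LYP-D3/TZVP in the gas phase and the energies are given in electronic energy, unless something else is named; a barrier is counted from the reactant as the data set optimised it on its own. The energies are the RGD1 data set's own, at B3LYP-D3/TZVP; the set assigned each saddle point to its reaction with a trained classifier and reports no path followed from any of them at a DFT level; bond orders and charges are ours, at B3LYP-D3(BJ)/def2-SVP on the data set's geometries.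

B: Now the two barriers.

A: The calculation gives this difference: the barrier in electronic energy at B3LYP-D3/TZVP in the gas phase (above the reactant as the data set optimised it on its own) of the methyl member lies 2.0 kcal/mol below that of the hydrogen member. On which member: the blind forecast that the methyl member would have the lower barrier holds: the barrier in electronic energy at B3LYP-D3/TZVP in the gas phase (above the reactant as the data set optimised it on its own) for the hydrogen member, 72.2 kcal/mol, is higher than that for the methyl member, 70.2 kcal/mol. On the size of the gap: the blind forecast of 1.5 kcal/mol for the gap by which the methyl member would lie below the other, both barriers taken in electronic energy at B3LYP-D3/TZVP in the gas phase (above the reactant as the data set optimised it on its own), came out 0.5 kcal/mol too small, which counts as a hit.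

B: Where does each step finish in energy?

A: By the calculation, the reaction energy in electronic energy at B3LYP-D3/TZVP in the gas phase (between the molecules of the two sides, each as the data set optimised it on its own) for the methyl member, 22.3 kcal/mol, is lower than that for the hydrogen member, 27.1 kcal/mol.

B: Then the saddle points. The group stands on C5. I would ask about the breaking bond next.

A: By the calculation, C4-C5 at the transition state of the hydrogen member, 2.02 Å, is shorter than C5-C4 at the transition state of the methyl member, 2.10 Å.

B: How far have the bonds changed?

A: A word on terms: by bond order is meant the Wiberg bond order in the IAO basis, at B3LYP-D3(BJ)/def2-SVP on the data set's geometries. By that measure, the mean share of their change in bond order that the two forming and breaking bonds have made at the transition state of the hydrogen member, 55%, and that at the transition state of the methyl member, 54%, are about the same. On position, the transition state is central in both members.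

B: And how evenly do the bonds change?

A: The calculation finds that the synchronicity at the transition state of the hydrogen member, 0.89, is larger than that at the transition state of the methyl member, 0.79.

B: That leaves the forming bond.

A: For that bond, C5-O7 at the transition state of the hydrogen member, 1.76 Å, is shorter than that bond at the transition state of the methyl member, 1.83 Å.

B: Does the C5-O7 distance at the transition state go along with the barrier here?

A: In this pair the lower barrier in electronic energy at B3LYP-D3/TZVP in the gas phase goes with the longer C5-O7 distance at the transition state.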